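The forecaster could see the two structures on our board, the bonds that change, the level and the medium; it could see no number of the calculation. So let us write up the step as drawn: `CN(C)c1ccc([C:8]#[C:4][CH2:9][O:5][S:3]C)cc1>>CN(C)c1ccc([C:8]([S@:3](C)=[O:5])=[C:4]=[CH2:9])cc1`.

As drawn, from left to right, this step is a [2,3]-sigmatropic rearrangement of a propargylic sulfenate to an allenyl sulfoxide.

We read the left side along the chain. S3 carries a methyl group and is joined to O5, O5 is joined to the methylene carbon C9, C9 is joined to the alkyne carbon C4, and C4 is tied by the triple bond to C8. C8 bears the aryl ring with its para-dimethylamino group. On the right side, S3 is bonded to C8, O5 is bonded to S3 alone, and C8, C4 and C9 make up the allene. S3 has two neighbours on the left and three on the right. Reading across, C8-S3 forms and C9-O5 breaks. C4-C9 rises to a double bond, O5-S3 gains double-bond character, and the C8-C4 triple bond becomes a double bond. The reacting atoms S3, O5, C9, C4 and C8 make a ring of five atoms in the transition state.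

The forecaster reasoned that a weak sulfur-oxygen single bond and a carbon-oxygen single bond would give way to a strong sulfoxide bond and a carbon-sulfur bond. It reasoned that the driving force should therefore be large. The forecaster argued that so strong a driving force should move this transition state toward the reactant side. The forecaster concluded that the transition state would be early. It expected C8-S3 to be still long and C9-O5 to be stretched well short of full cleavage. The forecaster pictured positive character on the carbon fragment and negative character on the oxygen-sulfur end as C9-O5 loosened. It reasoned that the electron-rich aryl ring on C8 should stabilise that polarization through conjugation. It expected a lower barrier than in an unsubstituted case. It guessed a value for the barrier from that.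

Now we turn to the calculation and walk the path. The path has a single stage. What does the motion at the top look like? The saddle point has a single imaginary frequency of 278i cm-1. Of the stretching of the two forming and breaking bonds in the imaginary mode, C9-O5 makes up 71%.

How long are the two bonds there? The breaking bond starts from a C9-O5 distance of 1.43 Å at the reactant end of the path, and the optimised saddle point has a C9-O5 distance of 1.97 Å at the transition state. The forecast of 1.95 Å for C9-O5 was 0.02 Å too short, which counts as a hit.

Let us take the new bond from its far end. The computed path has a C8-S3 distance of 1.87 Å at the product end of the path, and then a C8-S3 distance of 2.35 Å at the transition state. The forecast of 2.45 Å for C8-S3 was 0.10 Å too long, which counts as a hit.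

Lengths alone leave open how far the bonding has come, so we need another measure. The charges are IAO charges and the bond orders are of Wiberg's kind, in the IAO basis, at B3LYP-D3(BJ)/def2-SVP. The two bonds on our list of forming and breaking have a C8-S3 bond order of 0.36 at the transition state and a C9-O5 bond order of 0.42. The three bonds that only change order show a C4-C9 bond order of 1.47, an O5-S3 bond order of 1.15 and a C8-C4 bond order of 2.24. Put as progress, C8-S3 stands at 47% of its change in bond order, and C9-O5 stands at 56% of its change in bond order. On average the two forming and breaking bonds stand at 51% of their change in bond order. The blind forecast that the transition state would be early does not hold: this is a central transition state.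

Next we write the charges beside the atoms of the ring, each with its reactant value. The oxygen O5 carries -0.50 e on O5 at the reactant end of the path, and then -0.67 e on O5 at the transition state. The sulfur S3 carries 0.32 e on S3 at the reactant end of the path, and then 0.69 e on S3 at the transition state. At the methylene carbon we have -0.05 e on C9 at the reactant end of the path, and then -0.16 e on C9 at the transition state. At the aryl-bearing carbon we have -0.05 e on C8 at the reactant end of the path, and then -0.07 e on C8 at the transition state. The forecast of a positive carbon fragment and a negative oxygen-sulfur end does not hold in these charges: C9 grows more negative, and O5 and S3 together lose their net negative charge.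

That leaves the energies, and we fix the convention on the board. Unless something else is named, an energy here is an electronic energy at PBE0-D3(BJ)/def2-TZVP on geometries from B3LYP-D3(BJ)/def2-SVP in the gas phase, and a barrier is counted from the minimum at the reactant end of the path. Across the whole step the calculation gives a reaction energy of -4.9 kcal/mol in electronic energy between the minima at the two ends of the path at PBE0-D3(BJ)/def2-TZVP//B3LYP-D3(BJ)/def2-SVP in the gas phase. How high is the climb to the saddle point? We write down a barrier of 18.1 kcal/mol in electronic energy above the minimum at the reactant end of the path at PBE0-D3(BJ)/def2-TZVP//B3LYP-D3(BJ)/def2-SVP in the gas phase. The blind forecast of 17.0 kcal/mol for the barrier in electronic energy above the minimum at the reactant end of the path at PBE0-D3(BJ)/def2-TZVP//B3LYP-D3(BJ)/def2-SVP in the gas phase was 1.1 kcal/mol too low, which counts as a hit.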